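`C[C@@H:8]1[C:4](=[O:2])[CH2:1][CH:5]=[C:6]1c1ccccc1F`

On C8 sit a methyl group and a hydrogen, and C8 is joined to the carbonyl carbon C4 and to C6. C6 carries the fluorophenyl ring and shares the ring double bond with C5. On the other side of C4 stands C1, a plain methylene joined to C5. The drawn ketone has a ring of five carbons, and the carbonyl oxygen O2 sits outside that ring.

The reaction as drawn is `C[C@@H:8]1[C:4](=[O:2])[CH2:1][CH:5]=[C:6]1c1ccccc1F>>C/[CH:8]=[C:6](/c1ccccc1F)[CH:5]=[CH2:1].[C-:4]#[O+:2]`.

The step drawn here, read from left to right, is a cheletropic loss of carbon monoxide from a cyclic ketone to a diene.

Which bonds have to change? C8-C4 and C1-C4 break, so C4 leaves the ring with O2 and the chain C8, C6, C5, C1 remains. C8-C6 rises to a double bond and C5-C1 rises to a double bond. C6-C5 drops to a single bond, and C4-O2 ends as the triple bond of the small product.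

What should happen to these bonds, judging from the structures alone? The forecaster reasoned that six electrons would move in a cyclic array. It reasoned that C8-C4 and C1-C4 would break in one event and that the path would pass through a single transition state with no intermediate.

The two bonds were not expected to be equal. The forecaster argued that the methyl group on C8 should help that carbon as C8-C4 stretched. It argued that the new double bond at C8-C6 would be conjugated with the aryl ring and that C1 would have neither advantage. The forecaster expected C8-C4 to change ahead of C1-C4 along the path.

The forecaster judged that the transition state would be central, because the leaving fragment should stay fairly close while the new pi system formed. The forecaster guessed a value for the barrier too. It reasoned that the aryl and methyl groups should lower that barrier.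

Now the path itself, followed from the reactant end. Unless something else is named, an energy here is an electronic energy at B3LYP-D3(BJ)/def2-SVP in the gas phase, and a barrier is counted from the minimum at the reactant end of the path. For the bonds, by bond order is meant the Wiberg bond order in the IAO basis.

How many stages does the path have? The blind forecast that the path would run in one stage holds: the path runs in one stage.

What do the two breaking bonds look like as the energy nears its top? At 51% of the stretch of the path in which the bonds change the electronic energy at B3LYP-D3(BJ)/def2-SVP in the gas phase is 57.1 kcal/mol above the minimum at the reactant end of the path, with C8-C4 at 2.00 Å (bond order 0.49), C1-C4 at 2.23 Å (0.38).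

Where does the transition state lie? The transition state lies at 54% of the stretch of the path in which the bonds change. The blind forecast that the transition state would be central does not hold: judged by how far the bond changes have come, the transition state is late.

Do the two ring bonds change together or one after the other? C8-C4 reaches half of its change at 52% of the stretch of the path in which the bonds change. C1-C4 reaches half of its change at 43% of that stretch. Concerning their sequence, the blind forecast that C8-C4 would change before C1-C4 along the path has the numbers leaning against it: they put C1-C4 ahead, though not by enough on every measure for a firm call.

How high is the climb? The calculation has a barrier in electronic energy above the minimum at the reactant end of the path at B3LYP-D3(BJ)/def2-SVP in the gas phase that comes to 57.3 kcal/mol. Beside it stands a barrier in electronic energy above the minimum at the reactant end of the path at ωB97M-V/def2-TZVP//B3LYP-D3(BJ)/def2-SVP in the gas phase that comes to 59.8 kcal/mol. The blind forecast of 48.0 kcal/mol for the barrier in electronic energy above the minimum at the reactant end of the path at B3LYP-D3(BJ)/def2-SVP in the gas phase came out 9.3 kcal/mol too low.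

What is left of the two ring bonds on the far side of the transition state? The place to look is the stretch where the carbonyl carbon is departing from the ring. At 77% of the stretch of the path in which the bonds change the electronic energy at B3LYP-D3(BJ)/def2-SVP in the gas phase is 51.3 kcal/mol above the minimum at the reactant end of the path, with C8-C4 at 2.30 Å (bond order 0.18), C1-C4 at 2.52 Å (0.12). The point at 77% of that stretch is not the path's end: its energy stands 20.9 kcal/mol above the minimum at the product end of the path. The whole step carries a reaction energy in electronic energy between the minima at the two ends of the path at B3LYP-D3(BJ)/def2-SVP in the gas phase that comes to 30.4 kcal/mol.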